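The forecaster thought, on seeing the structures, of a hydrogen transfer around a ring of six atoms with an extra bond scission coupled in. The reactant `[H]/N=[C:6](\[C:5]#C)[NH:7][CH2:9][CH2:2]C` has to give three molecules: `C[CH:2]=[CH2:9]`, `C#[CH:5]` and `N=[C:6]=[NH:7]`. What must change can be read off the drawings. C5-H2 forms. C2-H2 breaks, C9-N7 breaks, and C6-C5 breaks. The six reacting atoms are H2, C2, C9, N7, C6 and C5.

How high should such a step stand? The forecaster reasoned that three sigma bonds had to be given up at once with scant help from charge, so that the barrier would be high. It reasoned that the lone pair on the amidine nitrogen would weaken the bond to the propyl chain, and that the alkyne carbon would accept the hydrogen easily. To the forecaster these two aids should keep the barrier from being extreme.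

Where should the hydrogen sit? The forecaster expected the transfer to be about evenly shared between its two carbons. The forecaster held that the bond from the amidine carbon to the alkynyl carbon had nothing to gain from giving way, yet it expected a long stretch there. The forecaster judged that the costly product side weighed against the bonding still remaining, so that the transition state would be central.

What has to be known before anything else is the geometry. The saddle point shows 1.19 Å for C5-H2 and 1.58 Å for C2-H2 and 2.27 Å for C9-N7 and 1.71 Å for C6-C5 at the transition state. On the two bonds to the hydrogen: C5-H2 at the transition state, 1.19 Å, is shorter than C2-H2, 1.58 Å.

Distances alone do not say how much bonding is left, and for that a definition is needed: bond orders are Wiberg bond orders in the IAO basis and charges are IAO charges, at B3LYP-D3(BJ)/def2-SVP on the data set's geometries. The calculation gives a C2-H2 bond order of 0.23 at the transition state and a C5-H2 bond order of 0.63. By both distance and bond order, the hydrogen has gone further towards C5 than the roughly even sharing that the forecaster expected. Among the heavy atoms, the bond order of C9-N7 at the transition state, 0.31, is smaller than that of C6-C5, 0.64. How far has each come? C2-H2 has made 75% of its change in bond order at the transition state, and C6-C5 has made 39% of its change in bond order. Over the set, on average the four forming and breaking bonds stand at 62% of their change in bond order.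

Now the energies, which need a convention: what follows is electronic energy at B3LYP-D3/TZVP in the gas phase wherever nothing else is named, with each barrier counted from the reactant as the data set optimised it on its own. The energies are the RGD1 data set's own, at B3LYP-D3/TZVP; the set assigned the saddle point to this reaction with a trained classifier and reports no path followed from it at a DFT level; bond orders and charges are ours, at B3LYP-D3(BJ)/def2-SVP on the data set's geometries. The calculation gives a barrier of 91.6 kcal/mol in electronic energy at B3LYP-D3/TZVP in the gas phase (above the reactant as the data set optimised it on its own). What do the three products cost? The calculation gives a reaction energy of 35.1 kcal/mol in electronic energy at B3LYP-D3/TZVP in the gas phase (between the molecules of the two sides, each as the data set optimised it on its own). For the way back it gives a reverse barrier of 56.5 kcal/mol in electronic energy at B3LYP-D3/TZVP in the gas phase (above the separate products, each as the data set optimised it on its own).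

That leaves the guesses, one at a time. On the height: the blind forecast of 58.0 kcal/mol for the barrier in electronic energy at B3LYP-D3/TZVP in the gas phase (above the reactant as the data set optimised it on its own) came out 33.6 kcal/mol too low. On the hydrogen's old bond: the blind forecast of 1.38 Å for C2-H2 at the transition state came out 0.20 Å too short. On the bond to the alkynyl carbon: the forecast of 2.05 Å for C6-C5 came out 0.34 Å too long. On the look of the saddle point: the blind forecast that the transition state would be central does not hold: the saddle point is late.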